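`COC[N+:5]([BH-:6](C)C)=[C:2](C)C>>COC[N:5]([B:6](C)C)[CH:2](C)C` and `COC(=O)C[N+:5]([BH-:6](C)C)=[C:2](C)C>>COC(=O)C[N:5]([B:6](C)C)[CH:2](C)C`.

The two reactions shown share their class: either one, taken from left to right as drawn, is a hydride shift from boron to carbon in the Lewis adduct of a borane and an imine.

The methoxymethyl member and the (methoxycarbonyl)methyl member share the reacting atoms C2, H6, N5 and B6, and each has one molecule on either side of the arrow. On the left-hand side, N5 carries a formal positive charge and a double bond to C2, while B6 carries a formal negative charge and holds H6. On the right-hand side, N5 and B6 are free of formal charge, and B6 has three substituents. The right-hand side has one bond that the left-hand side lacks: H6-C2 forms. B6-H6 breaks, and C2-N5 drops to a single bond. The one group that is changed stands on N5 on both sides: a methoxymethyl group in the methoxymethyl member, a (methoxycarbonyl)methyl group in the (methoxycarbonyl)methyl member. It therefore sits on an atom whose bonds change, attached through a methylene carbon. That methylene carbon bears a methoxy oxygen in the methoxymethyl member and an ester carbon in the (methoxycarbonyl)methyl member. The atoms that differ between the members thus begin two bonds from N5 and three bonds from C2 and from B6.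

One definition serves both members: right-hand side less left-hand side, taken between the reactant and the product, each at its lowest located minimum; neither the kind of energy nor the medium changes: each number is an electronic reaction energy in the gas phase; the four numbers rest on the structures optimised at B3LYP-D3(BJ)/def2-SVP; reaction energies are ranked with their signs, the more negative being the lower, and not ranked at 1.0 kcal/mol or less apart. At B3LYP-D3(BJ)/def2-SVP the methoxymethyl member shows a reaction energy of -31.7 kcal/mol, the (methoxycarbonyl)methyl member one of -30.6 kcal/mol, so that the methoxymethyl member lies 1.1 kcal/mol lower. At ωB97M-V/def2-TZVP the reaction energy of the methoxymethyl member is -32.1 kcal/mol and that of the (methoxycarbonyl)methyl member -30.7 kcal/mol: a difference of 1.4 kcal/mol, and the methoxymethyl member lies lower. On paper, the (methoxycarbonyl)methyl member's reaction forwards and the methoxymethyl member's backwards add up to an exchange, whose energy is the (methoxycarbonyl)methyl member's reaction energy less the methoxymethyl member's. The shifts from B3LYP-D3(BJ)/def2-SVP to ωB97M-V/def2-TZVP are -0.4 kcal/mol (the methoxymethyl member) and -0.1 kcal/mol (the (methoxycarbonyl)methyl member); the difference was +1.1 kcal/mol and becomes +1.4 kcal/mol: a change of 0.3 kcal/mol. For this class the count runs over 115 pairs, which draw on 80 reactions: the median shift of a reaction energy is 0.3 kcal/mol in size, the median change of a difference 0.3 kcal/mol; eight in ten differences change by 0.6 kcal/mol or less; a lower member can be named at B3LYP-D3(BJ)/def2-SVP in 79 pairs: at ωB97M-V/def2-TZVP the same member is lower in 74, the other in none, and the call is too close in 5; this pair is part of that count. If a further pair from the class is to be judged, the difference at B3LYP-D3(BJ)/def2-SVP serves as the estimate at ωB97M-V/def2-TZVP, to within 0.6 kcal/mol eight times out of ten; in 74 of the 79 ranked pairs the lower member stays the same; for a single reaction energy the median shift, 0.3 kcal/mol, is not above the 0.3 kcal/mol by which a difference changes; what is measured is the change of level, not the error of either level. For this pair the rule is off by 0.3 kcal/mol, a miss within the 0.6 kcal/mol that covers eight pairs in ten; the methoxymethyl member stays the lower member, at B3LYP-D3(BJ)/def2-SVP and at ωB97M-V/def2-TZVP.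

How often such an estimate holds was counted on some computed cases of the class; for further cases it may hold less often.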